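`c1ccc([C:2]#[N+:1][CH2-:3])cc1.C[C@@H](F)[CH:8]=[O:9]`

C2 carries a phenyl ring and is drawn triply bonded to N1, which bears a formal positive charge. N1 also holds C3, a methylene end with a formal negative charge, so C2, N1 and C3 make a chain of three atoms with the two charges side by side. In the other partner, C8 is an aldehyde carbon with one hydrogen, doubly bonded to O9, and its neighbour is a stereocentre that bears fluorine and a methyl group. The whole step, as drawn, is `c1ccc([C:2]#[N+:1][CH2-:3])cc1.C[C@@H](F)[CH:8]=[O:9]>>C[C@@H](F)[C@H:8]1[C:2](c2ccccc2)=[N:1][CH2:3][O:9]1`.

As drawn, from left to right, this step is a 1,3-dipolar cycloaddition of a nitrile ylide to a carbonyl group.

Check that against the drawing before believing it. Two bonds form, C2-C8 and C3-O9, while C2-N1 drops to a double bond and C8-O9 drops to a single bond. That joins carbon to carbon at one end of the chain and carbon to oxygen at the other. The ring runs C8, C2, N1, C3, O9 and back to C8. Count the ring in the drawn product: five atoms, one of them oxygen and one nitrogen. The phenyl ring stays on C2, the fluorine-bearing carbon stays on C8 outside the ring, and the formal charges are gone from the right-hand side.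

A drawing gives connections and charges; energies and distances have to come from the calculation, and its terms need stating. Unless something else is named, barriers are counted from the complex of the two partners and given in electronic energy, in the gas phase, at B3LYP-D3(BJ)/def2-SVP. Bond orders are Wiberg bond orders in the IAO basis and charges are IAO charges.

Start with the two pairs of labelled atoms. What separates C2 from C8, and C3 from O9, on the way up? At 26% of the stretch of the path in which the bonds change, the electronic energy at B3LYP-D3(BJ)/def2-SVP in the gas phase is 1.8 kcal/mol above the complex of the two partners, with C2-C8 at 2.22 Å (bond order 0.30), C3-O9 at 2.53 Å (0.12).

Is that the top of the climb? Where on the path does the transition state lie? The transition state lies at 36% of the stretch of the path in which the bonds change.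

How high does it stand, and does a second level of theory say the same? The calculation arrives at a barrier that comes to 2.2 kcal/mol above the complex of the two partners, in electronic energy at B3LYP-D3(BJ)/def2-SVP in the gas phase, and next to it stands a barrier that comes to 2.3 kcal/mol above the complex of the two partners, in electronic energy at ωB97M-V/def2-TZVP//B3LYP-D3(BJ)/def2-SVP in the gas phase.

Does that make the saddle point early or late? Early or late is judged here by the bond orders: on average the two forming bonds have come 24% of their way at the transition state (early under 40%, late over 60%), which makes it early; the place on the way, in per cent of the stretch, is a second measure. The path runs in two stages through a single transition state, with no minimum between them.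

Past the saddle point, what stands between C2 and C8, and between C3 and O9? At 73% of the stretch of the path in which the bonds change, the electronic energy at B3LYP-D3(BJ)/def2-SVP in the gas phase is 13.5 kcal/mol below the complex of the two partners, with C2-C8 at 1.75 Å (bond order 0.82), C3-O9 at 1.95 Å (0.58).

And the rest? From the point at 73% of that stretch the energy has 36.8 kcal/mol yet to fall to the minimum at the product end of the path. The calculation finds a reaction energy of -50.3 kcal/mol between the minima at the two ends of the path, in electronic energy at B3LYP-D3(BJ)/def2-SVP in the gas phase. For steps of this kind the more reliable ωB97M-V/def2-TZVP puts the reaction energy about 7 kcal/mol lower than B3LYP-D3(BJ)/def2-SVP does, which would make it about -57 kcal/mol for this step.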